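`COC(=O)[C:7](C)=[N+:2]=[N-:4].FC(F)(F)[C:3]#[CH:5]`

Five atoms make up the ring in which the bonds change: C7, N2 and N4 from one molecule, C3 and C5 from the other. What exactly is being compared has to be settled before anything else. One reaction is drawn as `COC(=O)[C:7](C)=[N+:2]=[N-:4].FC(F)(F)[C:3]#[CH:5]>>COC(=O)[C@:7]1(C)[N:2]=[N:4][C:3](C(F)(F)F)=[CH:5]1`, the other as `C[C:7](c1ccccc1)=[N+:2]=[N-:4].FC(F)(F)[C:3]#[CH:5]>>C[C@:7]1(c2ccccc2)[N:2]=[N:4][C:3](C(F)(F)F)=[CH:5]1`. In both, C7-C5 forms and N4-C3 forms. The second molecule, `[CH:5]#[C:3]C(F)(F)F`, is common to the two, with its trifluoromethyl group on C3.

The one difference sits on C7: the methoxycarbonyl member starts from `COC(=O)[C:7](C)=[N+:2]=[N-:4]`, the phenyl member from `C[C:7](=[N+:2]=[N-:4])c1ccccc1`. C7 is itself an atom that gains a bond, and the group stands directly on it. N4-C3, the other new bond, does not touch C7.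

Three things are open. Does the change of group alter the barrier, and in which sense? Does it show at C7, at N4, or at both? Does the step end at a different energy?

The opening question needs an energy. For all that comes, the level is ωB97M-V/def2-TZVP//B3LYP-D3(BJ)/def2-SVP in the gas phase, the energies are given in electronic energy and a barrier is counted from the separated molecules, unless something else is named. In the calculation, going from the phenyl member to the methoxycarbonyl member raises the barrier in electronic energy above the separated molecules at ωB97M-V/def2-TZVP//B3LYP-D3(BJ)/def2-SVP in the gas phase by 3.1 kcal/mol, from 9.5 kcal/mol to 12.6 kcal/mol.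

That number alone leaves the transition states unseen, and they have to be looked at member by member. For the atoms and bonds at those points, by bond order is meant the Wiberg bond order in the IAO basis, by charge the IAO charge, at B3LYP-D3(BJ)/def2-SVP. The transition state is early in both members.

Now C7, the atom carrying the varied group and one end of C7-C5: what charge stands there? The charge on C7 at the transition state of the phenyl member, 0.04 e, is more positive than that at the transition state of the methoxycarbonyl member, -0.01 e. Then N4, one end of N4-C3, with N2 between it and C7: what charge stands there? The charge on N4 at the transition state of the phenyl member, -0.08 e, is more negative than that at the transition state of the methoxycarbonyl member, -0.04 e.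

The bonds themselves still have to be checked, with the atoms at their other ends: how far has C7-C5 come in each member, how far N4-C3, and what do C5 and C3 carry? The two members are about the same in the share of its change in bond order that C7-C5 has made, the share of its change in bond order that N4-C3 has made, the charge on C5 and the charge on C3, all at the transition state.

Where does each step end? In the drawn products, `COC(=O)[C@@:7]1(C)[CH:5]=[C:3](C(F)(F)F)[N:4]=[N:2]1` and `C[C@@:7]1(c2ccccc2)[CH:5]=[C:3](C(F)(F)F)[N:4]=[N:2]1`, C7-N2 is a single bond and C5-C3 a double bond. As computed, the reaction energy in electronic energy between the separate, relaxed molecules of the two sides at ωB97M-V/def2-TZVP//B3LYP-D3(BJ)/def2-SVP in the gas phase for the methoxycarbonyl member, -53.1 kcal/mol, is higher than that for the phenyl member, -57.8 kcal/mol.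

A last doubt concerns the method: does the comparison of barriers hang on the energies used so far? The barrier in electronic energy above the separated molecules at B3LYP-D3(BJ)/def2-SVP in the gas phase for the phenyl member, 7.0 kcal/mol, is lower than that for the methoxycarbonyl member, 9.6 kcal/mol.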